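What sits on the ring of `C[c:9]1[n:2][n:7][n:6](-c2cccc(-c3ccccn3)c2)[n:1]1`? C9 carries a methyl group. N6 carries a phenyl ring, and that phenyl ring bears a pyridine ring at its meta position, joined through the pyridine carbon next to the pyridine nitrogen. N1, N2 and N7 carry no substituent.

How is the ring built? It has five atoms, one carbon and four nitrogens. Going round it, the atoms run C9, N2, N7, N6, N1 and back to C9. N1 therefore stands between the two substituted atoms on one side, and the pair N2 and N7 stands between them on the other.

What is drawn to happen to this molecule? The reaction is `C[c:9]1[n:2][n:7][n:6](-c2cccc(-c3ccccn3)c2)[n:1]1>>C[C:9]#[N+:1][N-:6]c1cccc(-c2ccccn2)c1.[N:2]#[N:7]`. As drawn, from left to right, this step is a loss of dinitrogen from a 2,5-disubstituted tetrazole to a nitrile imine.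

Which bonds are cut? Two bonds break, C9-N2 and N6-N7. These are the two ring bonds that tie the pair N2 and N7 to the rest of the ring. The phenyl and pyridine rings take no part in any bond that changes.

What leaves? N2 and N7 depart as one molecule, dinitrogen, `[N:2]#[N:7]`, in which N7-N2 is a triple bond.

What is new in the other product? In `C[C:9]#[N+:1][N-:6]c1cccc(-c2ccccn2)c1` the tetrazole ring is gone. C9-N1 is drawn as a triple bond, with the methyl group still on C9. N1 now bears a formal positive charge and N6 a formal negative charge, and N6 holds the phenyl ring.

Geometries from B3LYP-D3(BJ)/def2-SVP; on them electronic energies in the gas phase, barriers from the reactant at its lowest located minimum. This step's barrier reads 39.4 kcal/mol at B3LYP/def2-SVP and 39.5 kcal/mol at B3LYP-D3(BJ)/def2-SVP, a move by +0.1 kcal/mol. Among the 171 steps of its class computed alike the median move is -0.1 kcal/mol; between -0.6 kcal/mol and +0.2 kcal/mol lie eight of ten: this step lies inside that span. The class's median move, -0.1 kcal/mol, is small: what counts on a next step of this class computed alike is the allowance: the barrier at B3LYP/def2-SVP with the median added came within 0.5 kcal/mol of the barrier at B3LYP-D3(BJ)/def2-SVP in eight of ten or more of these steps. On this step itself 39.4 kcal/mol with the median added gives 39.3 kcal/mol, 0.2 kcal/mol from the 39.5 kcal/mol at B3LYP-D3(BJ)/def2-SVP: within that allowance; without the median added the miss is 0.1 kcal/mol; this step is one of the 171 steps counted.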